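Groups at the reacting atoms, read straight off the drawing: `[CH2:2]=[S+:4][O-:9].C/[CH:5]=[CH:3]\c1cccc(C#N)c1>>C[C@H:5]1[CH2:2][S:4][O:9][C@H:3]1c1cccc(C#N)c1`. The step drawn here, read from left to right, is a 1,3-dipolar cycloaddition of a sulfine (a thiocarbonyl oxide) to an alkene.

Left side, two molecules. The sulfine is a three-atom chain: C2 is a bare methylene end, double-bonded to S4; S4 carries the formal plus charge and O9, at the other end of the chain, the formal minus charge. Its partner is an alkene with the double bond between C5 and C3, drawn cis. C5 bears a methyl group. C3 bears a phenyl ring, and the cyano group on that ring stands meta to the point of attachment. Right side, one molecule: a neutral five-membered ring of three carbons, one sulfur and one oxygen, with C5 and C3 drawn as stereocentres. Two bonds form. C2-C5 joins the methylene end of the sulfine to the methyl-bearing alkene carbon, and O9-C3 joins the oxygen end to the aryl-bearing alkene carbon. C2-S4 drops to a single bond, and C5-C3 drops to a single bond.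

A single level serves throughout, B3LYP-D3(BJ)/def2-SVP in the gas phase, for geometries and harmonic frequencies too; throughout this class two molecules become one; both reaction energies are taken between the separate, relaxed molecules of the two sides, the reactant side's energy being taken off the product side's. For this step the calculation gives a reaction energy of -44.7 kcal/mol in electronic energy and of -39.9 kcal/mol with zero-point energy: its correction is +4.8 kcal/mol. The correction is a change in zero-point energy, the energy that every vibration keeps even at absolute zero: where two molecules join, part of their translation and rotation turns into new vibrations, which add to the product side's zero-point energy. Whatever the class, over 22,029 computed steps in which two molecules become one, the largest with 28 non-hydrogen atoms, the median of the corrections is +4.5 kcal/mol and four in five fall between +3.4 kcal/mol and +5.6 kcal/mol; for a similar step of a class not counted here: add 4.5 kcal/mol to its electronic reaction energy; margin 1.1 kcal/mol. That count is mostly of cycloadditions, though, and a whole class of any kind can lie outside its margin. In this one class 512 steps are counted: median correction +4.7 kcal/mol, four fifths of them between +4.3 kcal/mol and +5.1 kcal/mol; this step lies inside that range. The class's rule gives a further step's reaction energy with zero-point energy as its electronic reaction energy plus 4.7 kcal/mol, give or take 0.4 kcal/mol, that range's farthest reach from its median; such a margin covers the correction alone and says nothing of how accurate either reaction energy is. For this step the coarser estimate is -40.2 kcal/mol, the computed value -39.9 kcal/mol: 0.3 kcal/mol away, inside the coarser rule's margin of 1.1 kcal/mol. By the class's rule the estimate is -44.7 kcal/mol plus 4.7 kcal/mol, or -40.0 kcal/mol: a gap of 0.1 kcal/mol to the computed -39.9 kcal/mol, inside that rule's margin of 0.4 kcal/mol; the nearer estimate is the class's. A basis as small as def2-SVP describes oxidised sulfur poorly. On the same geometries the more reliable ωB97M-V/def2-TZVP gives this step an electronic reaction energy of -36.4 kcal/mol.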